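Let us put the step on the board: `O(C(OCC)c1cn(C[CH:3]=[CH2:1])nn1)CC.C1CCC(CC1)[C:2]#[N+:9][O-:7]>>[O:7]1[C@@H:3](Cn2nnc(c2)C(OCC)OCC)[CH2:1][C:2](=[N:9]1)C1CCCCC1`. The forecaster thought that both new bonds would form in a single step, with one transition state between the partners and the ring. The forecaster was given the structures, the changing bonds, the method and what was asked, and no number.

In kind, the step is a cycloaddition of a nitrile oxide to a terminal alkene.

We can read the rest of the drawing for ourselves. C1 is the terminal carbon of the alkene. C3 is its neighbour, and C3 carries the methylene group on the triazole ring. C2 is the nitrile oxide carbon with the cyclohexyl group on it; C2 is joined to N9, and N9 to O7. C1-C2 forms and C3-O7 forms. The product holds a five-membered ring bearing the cyclohexyl group.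

How advanced should the transition state be? The forecaster pictured it as early to moderately advanced and slightly asynchronous. It reasoned that the carbon-carbon bond would be further along than the carbon-oxygen bond, since the terminal alkene carbon would be accessible and carbon-carbon overlap would be strong.

What of the barrier? The forecaster judged that the alkene would behave almost like a simple unactivated olefin with no special activation. It reasoned that the triazolylmethyl group on C3 would be only mildly withdrawing and would lack conjugation with the alkene. It also thought that the two partners would bind through dispersion and dipolar contact, and that this binding would be partly lost in the compact transition state. It argued that this loss would add to the barrier.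

Now we turn to the calculation. The origin of both geometries and energies is OrbMol v2 (a neural network potential). The potential imitates ωB97M-V with def2-TZVPD. Energies and geometries both include a correction from a small network trained on like steps at the potential's target DFT level. Gas-phase electronic energy is meant, measured from the two partners' complex.

On the balance of the step, we have a -40.4 kcal/mol reaction energy from the first minimum to the last. For the climb itself, the step has a barrier that comes to 19.1 kcal/mol. The blind guess of 15.0 kcal/mol for the barrier turned out 4.1 kcal/mol too low. Only one starting conformer and arrangement of the partners was followed.

Let us look at the saddle point itself. Bond orders (Wiberg) and charges were taken from GFN2-xTB. The two new bonds show a C1-C2 bond order of 0.29 at the transition state and a C3-O7 bond order of 0.21. The partners' own bonds show a C1-C3 bond order of 1.67, a C2-N9 bond order of 2.09 and an N9-O7 bond order of 1.35.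

Then come the distances. For the new carbon-carbon bond the computation shows C1-C2 at 1.51 Å at the path's product end and C1-C2 at 2.12 Å in the transition state. The forecast of 2.25 Å for C1-C2 ended up 0.13 Å too long. On the carbon-oxygen side we find C3-O7 of length 1.44 Å at the product end and C3-O7 at 2.26 Å at the transition state. The forecast of 2.38 Å for C3-O7 was 0.12 Å too long.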